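`Cl[c:8]1o[cH:7][cH:6][cH:3]1.C[N:9]=[O:2]>>C[N:9]1[C@:8]2(Cl)O[C@@H:7]([CH:6]=[CH:3]2)[O:2]1`

`Br[c:8]1o[cH:7][cH:6][cH:3]1.C[N:9]=[O:2]>>C[N:9]1[C@:8]2(Br)O[C@@H:7]([CH:6]=[CH:3]2)[O:2]1`

As drawn, from left to right, either reaction is a hetero-Diels-Alder reaction of a diene with a heterodienophile.

One swap between the drawings: the chloro member has chlorine on C8 of the furan, and the bromo member has bromine on that same atom. Everything else is shared. Each furan ring has five atoms: the ring oxygen, C8, C3, C6 and C7, with C8 and C7 the two carbons bonded to the ring oxygen. The partner in both is nitrosomethane, with a methyl group on N9 and N9 double-bonded to O2. Two bonds form, C8-N9 and C7-O2, and none breaks. In the ring, C3-C6 rises to a double bond, while C8-C3 and C6-C7 each drop to a single bond. N9-O2 drops to a single bond as well. The halogen sits directly on a reacting atom, C8. Each product is bicyclic: N9 and O2 bridge C8 and C7 of the former furan ring, the C3-C6 double bond remains, and C8 carries both the halogen and N9.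

One set of geometries, from B3LYP-D3(BJ)/def2-SVP, serves both levels; every barrier below is an electronic energy in the gas phase; a barrier means, for both members, the height above the separated molecules; a gap is called only where it is larger than 1.0 kcal/mol. The members are compared by their exo transition states, and the endo ones are left out.

For the chloro member the barrier at B3LYP/def2-SVP is 22.5 kcal/mol, for the bromo member it is 23.7 kcal/mol, a gap of 1.2 kcal/mol with the chloro member as the lower.

At B3LYP-D3(BJ)/def2-SVP the barrier is 16.2 kcal/mol for the chloro member and 17.0 kcal/mol for the bromo member; with 0.8 kcal/mol between the two, the barriers are too close to call.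

Set against B3LYP/def2-SVP, B3LYP-D3(BJ)/def2-SVP moves the chloro member's barrier by -6.3 kcal/mol and the bromo member's by -6.7 kcal/mol; the bromo member's barrier less the chloro member's makes a gap of +1.2 kcal/mol before the change and of +0.8 kcal/mol after, a move of 0.4 kcal/mol.

Across 509 counted pairs of 516 reactions in this class, a single barrier moves by a median of 7.2 kcal/mol, the gap of a pair by a median of 0.3 kcal/mol, signs left aside; eight of ten gaps stay within 0.8 kcal/mol; of the 349 pairs whose gap is called at B3LYP/def2-SVP, the order at B3LYP-D3(BJ)/def2-SVP is the same in 322, the reverse in 2 and too close to call in 25; the count takes in this pair too.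

As for a further pair of this class, the gap at B3LYP/def2-SVP carries over to B3LYP-D3(BJ)/def2-SVP as it is, within 0.8 kcal/mol in eight cases of ten; a barrier by itself moves by 7.2 kcal/mol in the median, at least twice as far as a gap (0.3 kcal/mol); none of these numbers says how accurate either level is.

The gap of this pair moves by 0.4 kcal/mol, which lies within the 0.8 kcal/mol that covers eight cases of ten; and the order that is called at B3LYP/def2-SVP cannot be called at B3LYP-D3(BJ)/def2-SVP.

How often such an estimate holds was counted on some computed cases of the class; for further cases it may hold less often.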